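In `FC[C:3]#[CH:7].C[B:1](Cl)[Cl:4]>>C[B:1](Cl)/[CH:7]=[C:3](/CF)[Cl:4]`, the bond C7-B1 forms, the bond C3-Cl4 forms and the bond B1-Cl4 breaks. Cl4 thus passes from boron to carbon. As drawn, from left to right, this step is a haloboration of an alkyne, boron and the halogen adding to one side over four centres.

The structures show what each atom brings. C3 and C7 are the two alkyne carbons: C3 carries the fluoromethyl group and C7 carries a hydrogen. B1 carries a methyl group, Cl4 and one other chlorine. In the drawn product, B1 stands on C7 and Cl4 on C3, while boron keeps its methyl group and its other chlorine.

How high is the saddle point that lies between these two ends? A height needs a convention, and here it is this: energies are given in electronic energy at ωB97M-V/def2-TZVP//B3LYP-D3(BJ)/def2-SVP in the gas phase and a barrier is counted from the separated molecules, unless something else is named. For this step, the calculation arrives at a barrier that comes to 18.2 kcal/mol in electronic energy above the separated molecules at ωB97M-V/def2-TZVP//B3LYP-D3(BJ)/def2-SVP in the gas phase.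

Is that the sole way to quote the same saddle point? The two partners can also be taken as a complex, a minimum that offers a starting point of its own. From there, the path has a barrier that comes to 21.9 kcal/mol in electronic energy above the complex of the two partners at ωB97M-V/def2-TZVP//B3LYP-D3(BJ)/def2-SVP in the gas phase.

How far apart do the two starting points lie on the level that supplied the geometries? Counted from the complex of the two partners the barrier in electronic energy at B3LYP-D3(BJ)/def2-SVP in the gas phase is 5.4 kcal/mol higher than counted from the separated molecules. One caution: in a basis of this size each partner borrows the other's basis functions once the two are close, which lowers the complex and the transition state by a few kcal/mol against the separated molecules (basis-set superposition).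

The next question concerns the method. What happens to the height when the structures stay and only the energy evaluation changes? Keeping the structures of the saddle point and of the minima on both sides as B3LYP-D3(BJ)/def2-SVP gave them, the barrier in electronic energy above the separated molecules in the gas phase is 14.5 kcal/mol at B3LYP-D3(BJ)/def2-SVP, 11.3 kcal/mol at PBE0-D3(BJ)/def2-SVP, 20.2 kcal/mol at ωB97X-D/def2-TZVP and 18.2 kcal/mol at ωB97M-V/def2-TZVP.

Two of these values can also be read as shifts against the level that supplied the structures. In electronic energy in the gas phase, the change from B3LYP-D3(BJ)/def2-SVP to PBE0-D3(BJ)/def2-SVP//B3LYP-D3(BJ)/def2-SVP lowers the barrier, counted from the separated molecules, by 3.2 kcal/mol. Likewise, in electronic energy in the gas phase, the change from B3LYP-D3(BJ)/def2-SVP to ωB97X-D/def2-TZVP//B3LYP-D3(BJ)/def2-SVP raises the barrier, counted from the separated molecules, by 5.7 kcal/mol.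

What remains is the surrounding continuum. How does the barrier respond to each model? At B3LYP-D3(BJ)/def2-SVP, in electronic energy, a conductor-like polarizable continuum model of toluene in place of the gas phase moves the barrier, counted from the separated molecules, by 0.5 kcal/mol: the two values count as about the same. The second model of the same solvent gives a parallel case: at B3LYP-D3(BJ)/def2-SVP, in electronic energy, the SMD (solvation model based on density) continuum model of toluene in place of the gas phase moves the barrier, counted from the separated molecules, by 0.6 kcal/mol: the two values count as about the same. For the remaining solvent, at B3LYP-D3(BJ)/def2-SVP, in electronic energy, the SMD (solvation model based on density) continuum model of acetonitrile in place of the gas phase lowers the barrier, counted from the separated molecules, by 1.2 kcal/mol.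

Where does the step lead once the saddle point is passed? The path ends with a -18.3 kcal/mol reaction energy in electronic energy between the minima at the two ends of the path at B3LYP-D3(BJ)/def2-SVP in the gas phase. The step has a -15.8 kcal/mol reaction energy in electronic energy between the minima at the two ends of the path at ωB97M-V/def2-TZVP//B3LYP-D3(BJ)/def2-SVP in the gas phase.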